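Question: for the fragmentation `[H]/[N:1]=[C:3](\OC)[CH2:4][CH:6](C)[CH3:8]>>C[CH:6]=[CH2:8].CO[C:3]([NH2:1])=[CH2:4]`, what did a forecast made from the structures alone say about the barrier, the lengths of the changing bonds and the position of the transition state, and what does the calculation give on each point?

The forecaster could see the drawn structures, the list of bonds that change, the method and the medium. It could see no energy, no length, no bond order and no charge from the calculation.

What the drawings show is this. The reactant `[H]/[N:1]=[C:3](\OC)[CH2:4][CH:6](C)[CH3:8]` carries a methoxy group on C3, and C3 is joined to N1 and to the methylene carbon C4. C4 is bonded to the methine carbon C6, which bears the methyl carbon C8 with its hydrogen H8. On the way to `C[CH:6]=[CH2:8]` and `CO[C:3]([NH2:1])=[CH2:4]`, N1-H8 forms. C8-H8 breaks, and C6-C4 breaks as well. C6-C8 rises to a double bond, C4-C3 rises to a double bond, and C3-N1 drops to a single bond. The reacting atoms N1, C3, C4, C6, C8 and H8 close a ring of six atoms at the transition state.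

Now the reasoning of the forecast. The forecaster reasoned that a nitrogen with a lone pair would take up the hydrogen more readily than a carbon end would, and that this should bring the barrier below that of a purely hydrocarbon case. The forecaster argued that the nitrogen-bearing product should be the less stable tautomer, and that a carbon-carbon sigma bond would be traded for a weaker pi bond. The forecaster concluded that the step should cost energy, and that this should keep the barrier high and push the transition state toward the product side. The forecaster thought that the methoxy group and the methyl branch on C6 might help somewhat. The forecaster pictured a well stretched carbon-carbon bond and an already fairly short bond from nitrogen to hydrogen, and it expected a late transition state.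

The answer from the calculation starts with the geometry of the saddle point. For the new bond to nitrogen, the optimised structure has N1-H8 at 1.20 Å at the transition state, against N1-H8 at 1.02 Å at the product end of the path. The blind forecast of 1.35 Å for N1-H8 at the transition state is 0.15 Å longer than the calculated value and counts as a hit. The hydrogen leaves a bond that stands with C8-H8 at 1.10 Å at the reactant end of the path and reaches C8-H8 at 1.50 Å at the transition state. The carbon-carbon bond begins with C6-C4 at 1.55 Å at the reactant end of the path, and the saddle point shows C6-C4 at 2.10 Å at the transition state. On this second length, the forecast of 2.15 Å for C6-C4 is 0.05 Å longer than the calculated value and counts as a hit.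

The next point is the height of the barrier. A convention comes in here: unless something else is named, an energy here is an electronic energy at ωB97M-V/def2-TZVP on geometries from B3LYP-D3(BJ)/def2-SVP in the gas phase, and a barrier is counted from the minimum at the reactant end of the path. The two ends of the path are separated by a reaction energy in electronic energy between the minima at the two ends of the path at ωB97M-V/def2-TZVP//B3LYP-D3(BJ)/def2-SVP in the gas phase that comes to 25.6 kcal/mol. Two further methods applied to the same geometries give a barrier of 50.5 kcal/mol in electronic energy above the minimum at the reactant end of the path at B3LYP-D3(BJ)/def2-SVP in the gas phase and a barrier of 55.0 kcal/mol in electronic energy above the minimum at the reactant end of the path at M06-2X/def2-TZVP//B3LYP-D3(BJ)/def2-SVP in the gas phase. The reference method yields a barrier of 56.8 kcal/mol in electronic energy above the minimum at the reactant end of the path at ωB97M-V/def2-TZVP//B3LYP-D3(BJ)/def2-SVP in the gas phase. The blind forecast of 48.0 kcal/mol for the barrier in electronic energy above the minimum at the reactant end of the path at ωB97M-V/def2-TZVP//B3LYP-D3(BJ)/def2-SVP in the gas phase lies 8.8 kcal/mol under the calculated value.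

The remaining point is where on the path the saddle point lies, which is read from bond orders. For these, charges are IAO charges and bond orders are Wiberg bond orders in the IAO basis, at B3LYP-D3(BJ)/def2-SVP. Of the bonds to the migrating hydrogen, N1-H8 stands at 62% of its change in bond order at the transition state, and C8-H8 stands at 65% of its change in bond order. For the carbon-carbon bond, C6-C4 stands at 52% of its change in bond order. Over the set, on average the three forming and breaking bonds stand at 60% of their change in bond order. The computed structure also has a synchronicity of 0.93 at the transition state, and along the path the bonds change in one stage. As to the position, the blind forecast that the transition state would be late does not hold: the transition state is central.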